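A: Take the step as drawn: `Brc1ccc([C@@H:1]2[CH:7]=[CH:4][O:3]2)cc1>>Brc1ccc(/[CH:1]=[CH:7]/[CH:4]=[O:3])cc1`. The reactant holds a four-membered ring of three carbons and one oxygen. C1 carries one hydrogen and the para-bromophenyl group, and it is the saturated carbon of that ring. C7 and C4 each carry one hydrogen and share the ring's double bond. O3 stands between C4 and C1, bonded to both.

B: And the bromine?

A: It stands on the aryl ring, para to the aryl carbon that carries C1. No bond of the aryl ring appears among those that change.

B: What stands on the right-hand side?

A: An open chain, `[O:3]=[CH:4]/[CH:7]=[CH:1]/c1ccc(Br)cc1`, an aldehyde with the aryl group at the other end of a carbon-carbon double bond. C4 is the aldehyde carbon there, O3 is its oxygen, and C1 and C7 are the two alkene carbons.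

B: Which bond has to go?

A: One bond breaks, O3-C1, and no bond forms.

B: And the other three bonds of the ring?

A: Each of them changes order. O3-C4 rises to a double bond, C7-C1 rises to a double bond, and C4-C7 drops to a single bond.

B: Does any hydrogen move?

A: None does. C1, C7 and C4 each carry one hydrogen on both sides of the arrow, and the aryl group stays on C1.

B: What becomes of C1 as a stereocentre?

A: It is one in the reactant as drawn. In the product it is an alkene carbon, and the double bond is drawn trans.

B: So one molecule goes in and one comes out, with the same atoms, and the ring simply opens. How high is the pass from ring to chain?

A: Each number in a solvent rests on single points at the gas-phase geometries, in electronic energy at B3LYP-D3(BJ)/def2-SVP, and is set against the gas phase; the barrier is counted from the minimum at the reactant end of the path; up to 0.5 kcal/mol counts as about the same. For this ring opening the calculation finds a barrier of 16.5 kcal/mol in the gas phase.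

B: The conductor-like model lowers the barrier by 1.4 kcal/mol in acetonitrile and lowers it by 0.8 kcal/mol in toluene.

A: SMD lowers the barrier by 0.9 kcal/mol in acetonitrile and lowers it by 0.5 kcal/mol in toluene: the second counts as about the same as in the gas phase.

B: Which of the two continuum models is used, the conductor-like one or SMD, moves the barrier by no more than 0.5 kcal/mol for either solvent.

A: By charge is meant the IAO charge. The labelled atoms are C1, C7, C4 and O3, the ring atoms of the reactant as drawn: at them O3-C1 breaks, O3-C4 and C7-C1 each rise to a double bond, and C4-C7 drops to a single bond.

B: At the transition state the labelled atoms bear 0.18 e more charge, signs aside, than at the reactant end of the path.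

A: Of every 100 steps computed alike whose labelled atoms bear over 0.10 e more charge, signs aside, at the transition state, acetonitrile in the conductor-like model lowers the barrier in 64, leaves it about the same in 21 and raises it in 15: this step is one of the 64 with the lower barrier; in SMD acetonitrile lowers this step's barrier.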